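`COc1cccc([C:2]([CH:6]=[CH2:7])=[N+:1]=[N-:4])c1`

Which bonds have to be made and broken among C2, C6, C7 and N4 in `COc1cccc([C:2]([CH:6]=[CH2:7])=[N+:1]=[N-:4])c1>>COc1cccc([C:2]2=[CH:6][CH2:7][N:4]=[N:1]2)c1`, and what barrier does this step have in two calculations on one set of geometries? The step drawn here, read from left to right, is a 1,5-electrocyclisation of a vinyldiazo compound to a 3H-pyrazole. The one bond to be made is C7-N4, between the terminal nitrogen of the diazo group and the methylene end of the vinyl group. Nothing has to be broken outright: every other pair of atoms bonded in the reactant stays bonded in the product. C7-C6 and C2-N1 drop to single bonds, and C6-C2 rises to a double bond. N1-N4 is drawn as a double bond on both sides.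

The reactant is an open chain of five heavy atoms, running C7, C6, C2, N1, N4, with a double bond drawn at each link except C6-C2. C2 is the diazo carbon, and beyond C6 and N1 it bears a meta-methoxyphenyl group, which appears unchanged in the product. N1 carries the formal positive charge and N4 the formal negative charge. C6 bears one hydrogen and C7 bears two, and each keeps them on both sides of the arrow.

The product has a new five-membered ring, closed by C7-N4, which joins the two ends of the chain. C7 is now a ring methylene group between C6 and N4, and C2 bears the aryl group inside a ring double bond to C6. N1 and N4 are neutral, joined to each other in the ring.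

On geometries from B3LYP-D3(BJ)/def2-SVP throughout: electronic energies in the gas phase, with barriers from the reactant at its lowest located minimum. This step's barrier reads 23.9 kcal/mol at B3LYP-D3(BJ)/def2-SVP and 24.0 kcal/mol at B3LYP-D3(BJ)/def2-TZVP, a move by +0.1 kcal/mol. Among the 54 steps of its class computed alike the median move is 0.0 kcal/mol; between -0.8 kcal/mol and +0.2 kcal/mol lie eight of ten: this step lies inside that span. The class's median move, 0.0 kcal/mol, is small: what counts on a next step of this class computed alike is the allowance: the barrier at B3LYP-D3(BJ)/def2-SVP with the median added came within 0.8 kcal/mol of the barrier at B3LYP-D3(BJ)/def2-TZVP in eight of ten or more of these steps. For this step the sum is 23.9 kcal/mol and the barrier at B3LYP-D3(BJ)/def2-TZVP 24.0 kcal/mol: 0.1 kcal/mol apart, within the allowance.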